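The question: in the step `C([C:1]#[CH:5])OCN1C(=O)c2ccccc2NS1(=O)=O.C1CC(CCC1)[N:3]=[N+:7]=[N-:9]>>c1c2C(=O)N(COC[c:1]3[n:9][n:7][n:3]([cH:5]3)C3CCCCC3)S(Nc2ccc1)(=O)=O`, which bonds change, what does the transition state look like, and how large is the barrier?

The bonds that have to be made are C5-N3 and C1-N9, and as drawn none breaks outright. C5-C1, the triple bond of the substrate, and N3-N7 and N7-N9, drawn double in the azide, all remain in the product, where C1, C5, N3, N7 and N9 make up one ring. This is a cycloaddition of an azide to a terminal alkyne that gives the 1,4-triazole.

Which groups stand on the reacting atoms? C5 carries a hydrogen. C1 carries a methylene group, joined through oxygen and a second methylene group to the nitrogen between the carbonyl and sulfonyl groups. N3 carries the cyclohexyl ring, N7 is the central azide nitrogen with a formal positive charge, and N9 is the terminal one with a formal negative charge. A neural network potential named OrbMol v2 supplied both geometries and energies. The potential imitates ωB97M-V/def2-TZVPD. Energies and geometries both carry a correction from a small network taught on like steps at the potential's target DFT level.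

How far apart are the reacting atoms at the transition state, and does one new bond stand nearer to its product length? C5-N3 in the transition state, 2.13 Å, and C1-N9, 2.13 Å, are about the same. Beside that picture stand C5-N3 at 1.35 Å at the product end and C1-N9 at 1.36 Å at the path's end.

What do the bond orders say at the transition state? Here GFN2-xTB supplied charges and Wiberg bond orders. The new bonds show a bond order of 0.27 for C5-N3 at the saddle and a bond order of 0.27 for C1-N9. The alkyne side has a bond order of 2.58 for C5-C1. The azide side has a bond order of 1.47 for N3-N7 and a bond order of 2.08 for N7-N9.

How high is the barrier, and where does the step finish in energy? For the energies, the scale is gas-phase electronic energy, from the isolated molecules. The calculation yields a barrier that comes to 19.8 kcal/mol. For the whole step it finds a -77.1 kcal/mol reaction energy between the separate, relaxed molecules of both sides. The path started from one initial conformer.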